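Two bonds form and one breaks in this step: `[Rh+2:3]<-1<-2<-3<-4([O:1]C(C)=[O:5])(<-[c-]5(C)[c]4([c]1(C)[c]3(C)[c]52C)C)<-[n:6]1c(ccnc1Cc1ccccc1)-c1[cH:4]cncc1>>[Rh+2:3]<-1<-2<-3<-45(<-[c]6(C)[c]4([c-]3([c]1([c]62C)C)C)C)(<-[O:1]=C([OH:5])C)<-[n:6]1c(Cc2ccccc2)nccc1-c1ccnc[c:4]15` As drawn, Rh3-C4 and H4-O5 form, and C4-H4 breaks. The source of both geometries and energies is a neural network potential named OrbMol v2. C4 belongs to the pyridine ring, which sits on the pyrimidine ring at a carbon beside N6, and a benzyl group occupies the carbon on the other side of N6. As drawn, the step is a metalation of an aromatic carbon by rhodium, with the proton passed to a bound carboxylate. The ligands of Rh3 at the start include pentamethylcyclopentadienyl and acetate. The acetate holds Rh3 through O1, O5 stands away from the metal, and N6 is attached to Rh3 as well. Though it is not drawn, at the start C4 is in contact with Rh3. The system is a singly charged cation, computed without a counterion. In the end form, the new ring is five-membered and runs through Rh3, N6, two carbons and C4, while O5 carries the former H4 and O1 stays on the metal.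

The forecaster, given the kind of step, the drawing and a short note on the start, and no number, pictured a crowded, electron-rich half-sandwich cation in which the free oxygen O5 of the acetate could swing toward H4. It reasoned that the contact of C4 with Rh3 had prepaid much of the reorganisation, leaving mainly a proton transfer within a cyclic arrangement, and it judged the barrier moderate. A gas-phase acetate on a cation still seemed a good base and the pyridine ring seemed to make H4 fairly acidic, which cut the cost further, while the benzyl group beside N6, the ring methyl groups and the need to flatten the biaryl added some strain. For the energy change it weighed a strong metal-aryl bond against the weaker hold of the neutral acid through O1 and the lost starting contact, and it took these to cancel roughly, leaving the step slightly uphill. At the saddle point it pictured the metal-carbon bond almost formed, with the carbon pyramidalised under the metal, and the proton roughly midway between C4 and O5, slightly nearer carbon.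

OrbMol v2 aims to copy ωB97M-V/def2-TZVPD; a small network taught at that level on similar steps corrected the electronic energies. Zero-point energy is not part of the electronic energies, and a hydrogen moves in this step. The measure is gas-phase electronic energy, from the starting minimum. The path passes through a saddle point 5.6 kcal/mol above the start. The path began from one starting conformer. The barrier starts from the form with one free carboxylate arm, not from the chelate. The forecast of 13.0 kcal/mol for the barrier ended up 7.4 kcal/mol too high. The end lies 12.0 kcal/mol below the start, which leaves a return barrier of 17.6 kcal/mol. The guess for end minus start, 2.0 kcal/mol, proved 14.0 kcal/mol too high.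

Rh3-C4 passes from 2.61 Å at the outset to 2.23 Å at the top and to 2.03 Å at the finish. The guess for Rh3-C4 at the saddle, 2.20 Å, was 0.03 Å too short. C4-H4 is 1.09 Å at the outset and 1.31 Å at the top. On C4-H4 at the transition state the forecaster gave 1.35 Å, which is 0.04 Å too long. H4-O5 is 1.34 Å at the top and 0.98 Å at the finish. At the top the angle C4-H4-O5 comes to 167°. The remaining contacts on the metal complete the picture. At the outset Rh3-O1 is 2.04 Å, at the top 2.09 Å, at the finish 2.16 Å, and at the outset Rh3-N6 is 2.16 Å, at the top 2.15 Å, at the finish 2.13 Å. At the top the angle N6-Rh3-C4 is 76°, at the finish 78°, and the angle O1-Rh3-C4 is 100° at the top. Only this step of the cycle was computed.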